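`[H]/N=[C:7](/C)[O:5][CH2:12][CH:13]=C>>[O:5]=[CH2:12].[H]/N=[C:7](/C)[CH:13]=C` is the first reaction on my desk, and `O[C:10](=[O:4])[CH2:8][CH2:15][CH2:16][C:14](O)(O)[OH:3]>>O[C:14](O)=[O:3].[CH2:16]=[CH2:15].O[C:10]([OH:4])=[CH2:8]` is the second reaction. When an allyl imidate sheds formaldehyde and a trihydroxy pentanoic acid comes apart into carbonic acid, ethene and a dihydroxy olefin, how close do the two barriers lie at the two ends of the series, from electronic energy through to free energy?

The first reaction starts from an allyl imidate, and I read it the way I read any starting material, from one end of the chain to the other. C7 is the imidate carbon. It carries a methyl group, a double bond to a nitrogen with its own hydrogen, and a single bond to O5. From O5 the chain runs to the methylene carbon C12 and on to C13, the inner carbon of a vinyl group, and the vinyl group ends in an unlabelled terminal methylene.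

Four bonds change. C7-O5 breaks, and the imidate carbon parts from its oxygen. C12-C13 breaks, and the allyl chain is cut between the methylene and the vinyl group. C7-C13 forms, and the vinyl group now sits on the imidate carbon. C12-O5 rises to a double bond, and those two atoms leave as formaldehyde. What is there at the end that was not there at the start is an imine whose carbon C7 carries both the methyl group and the vinyl group, beside the formaldehyde. The reacting atoms C7, O5, C12 and C13 form a ring of four atoms at the saddle point. The hydrogens sit on the nitrogen, the methyl group, C12, C13 and the vinyl end, and each stays on the atom it started on.

The second reaction starts from a straight chain of five carbons. C10 is the acid carbon, with its double bond to O4 and a hydroxyl group. Next comes the methylene C8, then the methylenes C15 and C16, and the chain ends at C14, a carbon with three hydroxyl groups, an orthoacid end. One of those three groups is O3 with its hydrogen H3.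

Here the changes run along the whole chain. O3-H3 breaks and O4-H3 forms, and H3 travels from the orthoacid end to the carbonyl oxygen of the acid group. C14-C16 breaks and C8-C15 breaks, and the chain is cut in two places. C14-O3 rises to a double bond, and C14 leaves with its three oxygens as carbonic acid. C16-C15 rises to a double bond, and those two methylenes leave as ethene. C8-C10 rises to a double bond and C10-O4 drops to a single bond, and the old acid carbon ends up with two hydroxyl groups on a carbon-carbon double bond. The atoms O4, H3, O3, C14, C16, C15, C8 and C10 form a ring of eight atoms at the saddle point. The other hydrogens sit on the remaining hydroxyl groups and the methylenes, and they stay where they are.

The drawings differ in plenty of ways. The first reaction carries a nitrogen and a carbon-carbon double bond from the start, and the second carries neither. The first has one oxygen, the second five. The one bond drawn as new in the first reaction joins two carbons, and the one drawn as new in the second joins oxygen to hydrogen. Both reactions cut carbon-carbon bonds in their chains, and both end with a carbon doubly bonded to an oxygen it held by a single bond at the start. Put the two drawings next to each other and one or more of the bonds that form or break in the second reaction end at a hydrogen atom, in the first reaction none does; both start from one molecule and end as more than one; the two are paired because their electronic barriers lie within 5.0 kcal/mol, their heavy atoms within three, they share no molecule and are not of one class.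

The level is ωB97M-V/def2-TZVP on geometries from B3LYP-D3(BJ)/def2-SVP in the gas phase throughout; each barrier is counted from the minimum at the reactant end of the path. Temperature 298.15 K; zero-point and thermal terms from a frequency calculation at B3LYP-D3(BJ)/def2-SVP.

The first reaction's barrier in kcal/mol: electronic energy 96.5; with zero-point energy 92.6; enthalpy 92.7; free energy (harmonic, 1 atm) 93.1; free energy (low modes after Grimme, 1 M) 92.9.

The barrier of the second reaction, kind by kind, in kcal/mol: 97.4 (electronic energy), 92.1 (with zero-point energy), 92.3 (enthalpy), 92.2 (free energy, harmonic, 1 atm), 92.2 (free energy, low modes after Grimme, 1 M).

A move of the standard state from 1 atm to 1 M changes neither free-energy barrier: one species goes in and one saddle point comes out in each reaction. What is left of the last step once the standard state is set aside, about -0.2 in the first reaction and about -0.1 kcal/mol in the second, is the low modes' treatment after Grimme.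

The two barriers lie within 1.0 kcal/mol of each other at both ends of the series, in electronic energy and in free energy (low modes after Grimme, 1 M). Zero-point energy gives +1.4, the step to enthalpy -0.1, the step to free energy +0.5 and the last step -0.2 kcal/mol to the first reaction's barrier less the second's: in sum +1.6 kcal/mol, from -0.9 kcal/mol in electronic energy to +0.7 kcal/mol in free energy (low modes after Grimme, 1 M); a plus raises the first reaction's barrier against the second's. No other step moves the gap as far as zero-point energy does; among pairs of this kind (a hydrogen at the changing bonds in one reaction alone; both from one molecule to more than one) chosen as this one is, computed alike, in which one step leads at all, it is that step in 81 of every 100. Zero-point energy shifts the second reaction's barrier by -5.3 and the first reaction's by -3.9 kcal/mol; the lower of the two steps is the second reaction's.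

O3-H3 breaks in the second reaction, and it sits in one of the three hydroxyl groups on C14, at the end of the chain three methylene groups away from the acid carbon. The drawings show nine bonds to hydrogen at the start of the first reaction and ten at the start of the second. Above 2,500 cm-1 the first reaction has nine modes in the reactant and nine at the saddle point, the second ten and nine; in both the first count equals the number of bonds to hydrogen atoms; the second reaction has one such mode fewer at its saddle point and one bond to hydrogen that breaks, O3-H3; the first reaction has none fewer and none that breaks. Of the two zero-point steps the modes above 2,500 cm-1 give -0.7 in the first reaction and -4.3 kcal/mol in the second, the lower in the second reaction; all other modes together give -3.2 in the first and -1.0 kcal/mol in the second. In this pair, as in 82 of 100 of its kind, the lower zero-point step is that of the reaction with a hydrogen among the atoms whose bonds form or break; here every pair of the kind is counted, whichever step leads, and only the two zero-point steps are compared. The modes above 2,500 cm-1 are the stretches of the bonds to hydrogen; in the second reaction the hydrogen whose bond breaks has no such stretch at the saddle point, and that stretch's zero-point energy comes off the barrier; the modes above 2,500 cm-1 put 3.6 kcal/mol between the two zero-point steps, and all other modes together close 2.2 kcal/mol of that gap again.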